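A ketone carbonyl stands next to a carbon-carbon double bond that carries an amino group and a hydroxyl group: `C[C:4](=[O:6])/[C:9](N)=[C:8](\C)O>>C[C:4]1=[C:9](N)[C:8](C)(O)[O:6]1`. A carbon-oxygen bond forms, a carbon-carbon single bond becomes a double bond, a carbon-carbon double bond becomes a single bond and a carbon-oxygen double bond becomes a single bond: this pattern the step shares with the other members of its class, steps that start from one molecule, all from a public data set, all recomputed at one level. In the steps of one class the same bonds change and the same ones share an atom; the members have at most 8 non-hydrogen atoms.

What sits at each reacting atom in the reactant? C4 is the carbonyl carbon: it bears a methyl group, its double bond to O6 and a single bond to C9. C9 bears the amino group and is double-bonded to C8. C8 bears a methyl group and the hydroxyl group. O6 is bonded to C4 alone.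

Which bonds change between these atoms? C8-O6 forms, a new bond between the carbonyl oxygen and the carbon that bears the hydroxyl group. C9-C8 drops to a single bond. C9-C4 rises to a double bond. C4-O6 drops to a single bond.

What is new in the product? A four-membered ring of O6, C4, C9 and C8 closes, with a carbon-carbon double bond in it. C8 now bears two oxygens, O6 and the hydroxyl group, beside its methyl group. C4 and C9 are the two ends of the ring's double bond, with a methyl group on C4 and the amino group on C9.

The two barriers told here count from the minimum at the reactant end of the path; in this class one molecule passes through the saddle point; all at B3LYP-D3(BJ)/def2-SVP in the gas phase, the geometries and harmonic frequencies too. The zero-point energy is the vibrational energy left at absolute zero; the saddle point's share less the starting point's is added to the electronic barrier. This step's barrier: 45.3 kcal/mol in electronic energy, 44.2 kcal/mol with zero-point energy; the correction is -1.1 kcal/mol. The class is counted over 108 steps: their median correction is -0.9 kcal/mol, and four in five of them fall between -1.6 kcal/mol and -0.3 kcal/mol; the step told here lies inside that range. On a further step of the class take 0.9 kcal/mol off the electronic barrier and keep a margin of 0.7 kcal/mol: that held in at least four of five counted steps. Here: 45.3 kcal/mol less 0.9 kcal/mol leaves 44.4 kcal/mol, against 44.2 kcal/mol computed: 0.2 kcal/mol apart, inside the margin.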